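`CCC(=O)c1cccc[c:8]1[O:7]/[C:6](C)=[N:1]/C>>CCC(=O)c1cccc[c:8]1[N:1](C)[C:6](C)=[O:7]`

`C/[N:1]=[C:6](\C)[O:7][c:8]1ccccc1Br>>C[N:1]([C:6](C)=[O:7])[c:8]1ccccc1Br`

The two reactions shown share their class: either one, taken from left to right as drawn, is a Chapman rearrangement.

The single change between the two structures is one group on the benzene ring: the propanoyl member carries a propanoyl group there, the bromo member a bromine atom. The left-hand side of each reaction is an aryl imidate. Ring carbon C8 holds O7, O7 is joined to C6, and C6 bears a methyl group and a double bond to N1, which has a methyl group of its own. The right-hand side of each reaction is an amide: N1 holds the ring at C8, its methyl group and C6, and C6 is now a carbonyl carbon with O7 as its oxygen. Reading across, the right-hand side has a new bond, C8-N1, which the left-hand side lacks, and C8-O7 is lost. C6-O7 rises to a double bond, and C6-N1 drops to a single bond. The changed group stands on the ring carbon next to C8, on both sides of both reactions. In the propanoyl member it is attached there through its carbonyl carbon; in the bromo member the bromine atom is bonded there directly. That places the group next to an atom whose bonds change, C8, and on none of the atoms N1, C6 or O7.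

Structures are not part of the comparison: reactants and products are the gas-phase ones in both media; reaction energies are ranked with their signs, the more negative being the lower, and not ranked at 1.0 kcal/mol or less apart; for both members the reaction energy is taken between the reactant and the product, each at its lowest located minimum, right-hand side less left-hand side; neither the kind of energy nor the level changes: each number is an electronic reaction energy at B3LYP-D3(BJ)/def2-SVP.

The propanoyl member has a reaction energy of -19.5 kcal/mol in the gas phase, the bromo member one of -21.7 kcal/mol; the two differ by 2.2 kcal/mol, with the bromo member the lower.

In a conductor-like polarizable continuum model of toluene the reaction energy of the propanoyl member is -20.2 kcal/mol and that of the bromo member -22.4 kcal/mol: a difference of 2.2 kcal/mol, and the bromo member lies lower.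

On paper, the bromo member's reaction forwards and the propanoyl member's backwards add up to an exchange, whose energy is the bromo member's reaction energy less the propanoyl member's.

As the medium changes, the propanoyl member's reaction energy shifts by -0.7 kcal/mol, the bromo member's by -0.7 kcal/mol: the difference stays at -2.2 kcal/mol, the same to the tenth.

Within the class (178 counted pairs from 132 reactions), 0.2 kcal/mol is the median size of a difference's change, 0.7 kcal/mol that of a reaction energy's shift; in eight pairs out of ten the change is 0.5 kcal/mol or less; ranking is possible in the gas phase for 67 pairs: in the conductor-like model of toluene the ranking comes out the same in 53, opposite in none, too close to call in 14; this pair is part of that count.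

For one more pair from the class, estimate the difference in the conductor-like model of toluene by the one in the gas phase; eight times out of ten the two lie within 0.5 kcal/mol; of the 67 ranked pairs the ranking survives in 53; one reaction energy alone shifts by 0.7 kcal/mol in the median, at least double the 0.2 kcal/mol of a difference; whether the continuum model is right in itself, these counts do not say.

In this pair the difference is the same to the tenth at both settings, within the rule's 0.5 kcal/mol; the ranking is the same both times: the bromo member lies lower in the gas phase and in the conductor-like model of toluene.

How often such an estimate holds was counted on some computed cases of the class; for further cases it may hold less often.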